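Student: How high is the climb in `CC(=O)C[S:5]C.C1CC[CH:9]([Cl:3])C1>>CC(=O)C[S@@+:5](C)[CH:9]1CCCC1.[Cl-:3]`, and what does its transition state look like?

Tutor: Looking at those structures, the forecaster thought that a neutral sulfur would be a soft nucleophile of moderate strength. Before we follow that thought any further, let us read the drawing together, slowly. As drawn, from left to right, this step is a bimolecular alkylation of a sulfide by an alkyl halide to a sulfonium salt. Partner A is `C[S:5]CC(C)=O`, which bears S5, and partner B is `[Cl:3][CH:9]1CCCC1`, which bears Cl3 and C9. Read partner A along its chain: S5 carries a methyl group on one side and, on the other, a methylene that leads to a ketone. Partner B is a five-membered carbon ring with one chlorine on it. In the labels, Cl3 sits on C9, and the drawing asks for two changes: S5-C9 forms and C9-Cl3 breaks.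

Now back to the forecaster's reasoning. The forecaster expected the ketone to dull the lone pairs of S5 somewhat. It reasoned that attack from the back of C9 would pass through a planar arrangement at a ring carbon, and that this would raise the cost. Chloride should be a decent leaving group, and the continuum solvent should stabilise the separating charges. The forecaster guessed a single figure for the barrier from these points.

The shape of the transition state was the next question. The forecaster reasoned that charge separating from neutral partners would push the transition state past the midpoint. It argued that C9-Cl3 would need a considerable stretch for S5 to come close enough to offset the loss of that bond. The forecaster guessed a length for each of the two bonds from this. The forecaster concluded that the transition state would be late.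

Now let us open the calculation and begin with the geometry. The path has a single stage, and the saddle point on it has a single imaginary frequency of 284i cm-1. Take the bond that must break, since you can follow it from its resting state. The optimised structures have C9-Cl3 measuring 1.86 Å at the reactant end of the path, then C9-Cl3 measuring 2.64 Å at the transition state. The forecast of 2.45 Å for C9-Cl3 was 0.19 Å too short. Now go to the other end of the path for the bond that must form. The computed path has S5-C9 measuring 1.84 Å at the product end of the path and S5-C9 measuring 2.69 Å at the transition state. The forecast of 2.35 Å for S5-C9 was 0.34 Å too short.

Next comes the question of how much bonding each of these stretched contacts still has. A word on the terms first: bond orders are Wiberg bond orders in the IAO basis and charges are IAO charges, at B3LYP-D3(BJ)/ma-def2-SVP (with p functions on hydrogen). The saddle point carries a bond order of 0.28 for S5-C9 at the transition state and a bond order of 0.29 for C9-Cl3. S5-C9 stands at 29% of its change in bond order, and C9-Cl3 stands at 70% of its change in bond order. On average the two forming and breaking bonds stand at 49% of their change in bond order. On the look of the saddle point, the blind forecast that the transition state would be late does not hold: this is a central transition state. C9-Cl3 is further along than S5-C9 at the transition state. The motion across the saddle point involves these two bonds as well. S5-C9 makes up 49% of the stretching of the two forming and breaking bonds in the imaginary mode, and C9-Cl3 makes up 51% of the stretching of the two forming and breaking bonds in the imaginary mode.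

Now watch the electrons, one atom at a time, going from the reactant end to the saddle point. Cl3 has a charge of -0.22 e on Cl3 at the reactant end of the path and then a charge of -0.78 e on Cl3 at the transition state. S5 has a charge of 0.08 e on S5 at the reactant end of the path and then a charge of 0.22 e on S5 at the transition state. C9 has a charge of -0.04 e on C9 at the reactant end of the path and then a charge of 0.11 e on C9 at the transition state. Counted over each whole partner, partner A has given up 0.22 e of charge at the transition state, and partner B has taken up 0.22 e of charge at the transition state. What about the frontier orbitals of the two partners? The gap from the HOMO of partner B to the LUMO of partner A at B3LYP-D3(BJ)/ma-def2-SVP (with p functions on hydrogen), 6.9 eV, is larger than the gap from the HOMO of partner A to the LUMO of partner B at B3LYP-D3(BJ)/ma-def2-SVP (with p functions on hydrogen), 6.6 eV.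

That leaves the energies, which is where your question began. Here is the convention for them: what follows is electronic energy at ωB97M-V/def2-TZVP on geometries from B3LYP-D3(BJ)/ma-def2-SVP (with p functions on hydrogen) in a conductor-like polarizable continuum model of acetonitrile wherever nothing else is named, with each barrier counted from the complex of the two partners; the geometries were optimised in that medium too. Bringing the two partners into their saddle-point shapes costs energy on each side: the electronic distortion energy of partner B at B3LYP-D3(BJ)/ma-def2-SVP (with p functions on hydrogen) in a conductor-like polarizable continuum model of acetonitrile, 23.1 kcal/mol, is larger than that of partner A, 0.1 kcal/mol. Once distorted, the two partners meet with an electronic interaction energy of -9.8 kcal/mol between the two distorted partners at the transition state at B3LYP-D3(BJ)/ma-def2-SVP (with p functions on hydrogen) in a conductor-like polarizable continuum model of acetonitrile. Across the whole step, the calculation arrives at a -0.6 kcal/mol reaction energy in electronic energy between the minima at the two ends of the path at ωB97M-V/def2-TZVP//B3LYP-D3(BJ)/ma-def2-SVP (with p functions on hydrogen) in a conductor-like polarizable continuum model of acetonitrile. The medium enters the picture as well: going from the gas phase to a conductor-like polarizable continuum model of acetonitrile at B3LYP-D3(BJ)/ma-def2-SVP (with p functions on hydrogen), both on the geometries optimised in a conductor-like polarizable continuum model of acetonitrile, in electronic energy, lowers the barrier, counted from the separated molecules, by 13.7 kcal/mol. Finally, here is the height you asked about, at each of the methods used. On the geometries optimised at B3LYP-D3(BJ)/ma-def2-SVP (with p functions on hydrogen), the saddle point's and those of the minima on both sides, the barrier in electronic energy above the complex of the two partners in a conductor-like polarizable continuum model of acetonitrile comes to 17.5 kcal/mol at B3LYP-D3(BJ)/ma-def2-SVP (with p functions on hydrogen), 20.2 kcal/mol at B3LYP-D3(BJ)/def2-TZVP, 26.9 kcal/mol at M06-2X/def2-TZVP, 24.4 kcal/mol at PBE0-D3(BJ)/def2-TZVP and 26.1 kcal/mol at ωB97M-V/def2-TZVP. The blind forecast of 25.0 kcal/mol for the barrier in electronic energy above the complex of the two partners at ωB97M-V/def2-TZVP//B3LYP-D3(BJ)/ma-def2-SVP (with p functions on hydrogen) in a conductor-like polarizable continuum model of acetonitrile was 1.1 kcal/mol too low, which counts as a hit.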